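Let us put the step on the board: `COC(=O)[N:7]=[N+:1]=[N-:5].COC[CH:6]=[C:9](C)C>>COC[C@@H:6]1[N:5]=[N:1][N:7](C(=O)OC)[C:9]1(C)C`. The forecaster thought straight away of the ester group on N7, which should pull electron density out of the azide and lower its empty orbital. As drawn, from left to right, this step is a 1,3-dipolar cycloaddition of an azide to an alkene. Partner A is `COC(=O)[N:7]=[N+:1]=[N-:5]`, which bears N1, N5 and N7, and partner B is `COC[CH:6]=[C:9](C)C`, which bears C6 and C9.

We can read the rest off the drawing. C9 carries two methyl groups, and C6 carries the methoxymethyl group. N7-C9 and N5-C6 form, and the product has a five-membered ring.

The forecaster judged that these alkyl groups would make the alkene electron-rich. It reasoned that electron density should flow from the alkene into the azide. Partial positive character would then gather on the carbon that bonds last. The forecaster concluded that this carbon should be C9, since its two methyl groups should carry such character best. It reasoned that bond formation would run ahead at the N5-C6 end. The forecaster argued that the terminal nitrogen N5 and the secondary carbon C6 should find each other with the least trouble. N7-C9 would then be the lagging bond, and it should stand markedly longer at the saddle point.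

For the barrier the forecaster expected two opposite pushes. The match of the partners should bring it down from that of a plain alkyl azide and alkene, while the two methyl groups on C9 should push it back up. The forming bonds should still be far from their final values, and the forecaster concluded that the transition state would be central.

Now we leave the forecast and open the calculation, beginning at the saddle point. It has a single imaginary frequency of 286i cm-1. Along the path the bonds change in one stage.

We take the new bond at N7. The optimised structure has N7-C9 measuring 2.26 Å at the transition state. The forecast of 2.45 Å for N7-C9 came out 0.19 Å too long. At the other end of the azide, the computed saddle point has N5-C6 measuring 2.16 Å. The forecast of 2.15 Å for N5-C6 came out 0.01 Å too short, which counts as a hit. At the product end of the path we find N7-C9 measuring 1.49 Å at the product end of the path and N5-C6 measuring 1.48 Å.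

What about the motion across the saddle point? Of the stretching of the two forming bonds in the imaginary mode, N5-C6 makes up 71%.

How far have the bonds come? For that we need a scale, and here charges are IAO charges and bond orders are Wiberg bond orders in the IAO basis, at B3LYP-D3(BJ)/def2-SVP. The bond order of N5-C6 at the transition state, 0.34, is larger than that of N7-C9, 0.23. The bonds within the two partners stand at a bond order of 1.35 for N7-N1 at the transition state, a bond order of 1.50 for C9-C6 and a bond order of 2.14 for N1-N5. On the scale of the whole path, N7-C9 has covered 25% of the way to its product bond order, and N5-C6 has covered 35% of the way to its product bond order. The two forming bonds have made 30% of their change in bond order on average. We also read off a synchronicity of 0.84 at the transition state. Where does that leave the transition state on the path? The blind forecast that the transition state would be central does not hold: this is an early transition state.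

Now we turn to energies, and the level is ωB97M-V/def2-TZVP//B3LYP-D3(BJ)/def2-SVP in the gas phase, the energies are given in electronic energy and a barrier is counted from the complex of the two partners, unless something else is named. What does it cost to bring each partner into shape? The electronic distortion energy of partner A at B3LYP-D3(BJ)/def2-SVP in the gas phase, 23.4 kcal/mol, is larger than that of partner B, 7.2 kcal/mol. Set against those costs we have an electronic interaction energy of -19.5 kcal/mol between the two distorted partners at the transition state at B3LYP-D3(BJ)/def2-SVP in the gas phase.

On the orbital side, the calculation places the HOMO of partner B at -6.5 eV at B3LYP-D3(BJ)/def2-SVP and the LUMO of partner A at -1.5 eV at B3LYP-D3(BJ)/def2-SVP. The gap from the HOMO of partner B to the LUMO of partner A at B3LYP-D3(BJ)/def2-SVP, 5.0 eV, is smaller than the gap from the HOMO of partner A to the LUMO of partner B at B3LYP-D3(BJ)/def2-SVP, 8.4 eV.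

Across the whole path, we write down a reaction energy of -29.8 kcal/mol in electronic energy between the minima at the two ends of the path at ωB97M-V/def2-TZVP//B3LYP-D3(BJ)/def2-SVP in the gas phase.

That leaves the height of the saddle point on our board. Keeping the structures of the saddle point and of the minima on both sides as B3LYP-D3(BJ)/def2-SVP gave them, the barrier in electronic energy above the complex of the two partners in the gas phase is 19.6 kcal/mol at B3LYP-D3(BJ)/def2-SVP, 17.0 kcal/mol at B3LYP/6-31G(d), 17.6 kcal/mol at B3LYP-D3(BJ)/6-31G(d), 24.4 kcal/mol at ωB97X-D/def2-TZVP and 22.6 kcal/mol at ωB97M-V/def2-TZVP. The blind forecast of 19.5 kcal/mol for the barrier in electronic energy above the complex of the two partners at ωB97M-V/def2-TZVP//B3LYP-D3(BJ)/def2-SVP in the gas phase came out 3.1 kcal/mol too low.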